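In `C=[C:6]=[C:5](C)[CH3:2].C[N:7]=[C:9]=O>>C=[C:6]([C:9](=O)[NH:7]C)[C:5](C)=[CH2:2]`, C9-C6 forms, N7-H2 forms and C2-H2 breaks: those are the bonds you have to make and break. Sorted by what happens to the bonds, this step stands with steps that start from two molecules, from a public data set, recomputed at one level, in which likewise a carbon-carbon bond forms, a hydrogen-nitrogen bond forms, a carbon-hydrogen bond breaks, a carbon-carbon single bond becomes a double bond, a carbon-carbon double bond becomes a single bond and a carbon-nitrogen double bond becomes a single bond. For the class it counts which bonds change and which of them share an atom, nothing else in the molecules; no member has more than 10 non-hydrogen atoms.

What are the two molecules? The hydrocarbon is an allene: C6 is its middle carbon, double-bonded on one side to a methylene end and on the other to C5. C5 carries two methyl groups, alike as drawn, and C2 is the one that gives up H2. The partner is methyl isocyanate: N7 bears a methyl group and a double bond to C9, and C9 bears a second double bond, to oxygen. Neither molecule carries a formal charge. Which atoms of the two molecules join? The isocyanate's carbon C9 joins the allene's middle carbon C6, and N7 receives H2 from the methyl carbon C2. What else changes? C5-C6 drops to a single bond, C5-C2 rises to a double bond, and N7-C9 drops to a single bond. Where is the ring? At the saddle point the reacting atoms form a ring of six atoms: C2, H2, N7, C9, C6 and C5. What is new in the product? It is a diene that carries a secondary amide: C6 now bears C9 as well as its methylene end and C5; C9 bears oxygen, N7 and C6; N7 bears the former H2 and its methyl group; and C2 is a second methylene end, on C5.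

Both barriers count from the separated molecules, at B3LYP-D3(BJ)/def2-SVP, with geometries and harmonic frequencies of that level, as ideal gases at 298.15 K and 1 atm each; in this class two molecules meet at the saddle point. A free energy of activation holds more than the electronic barrier: the changes in zero-point energy and thermal enthalpy, and the entropy change times minus the temperature. +12.1 kcal/mol: that is the correction of this step, whose barrier is 28.4 kcal/mol in electronic energy and 40.5 kcal/mol in free energy. +13.0 kcal/mol is the entropy term by itself: where two molecules moved and turned freely, one unit does so at the saddle point, and the rest has become vibration. Over 34 counted steps of the class: a median correction of +11.7 kcal/mol, +10.7 kcal/mol to +12.2 kcal/mol for four in five; this step's correction lies inside that range. An estimate for a further step of the class: its electronic barrier and 11.7 kcal/mol on top, give or take 1.0 kcal/mol; at least four counted steps in five bear that out. The rule's answer for this step is 40.1 kcal/mol, the calculated barrier 40.5 kcal/mol; they part by 0.4 kcal/mol: inside the margin.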